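Five reacting atoms make up the ring at the saddle point of `C[N-:6][N+:8]#[C:7]C(F)(F)F.CC(=O)[C:9](C)=[CH2:4]>>CC(=O)[C@@:9]1(C)[C:7](C(F)(F)F)=[N:8][N:6](C)[CH2:4]1`: N6, N8 and C7 from the three-atom chain, C9 and C4 from the alkene partner. At the saddle point, the acetyl carbonyl group is s-cis to the reacting C9-C4 double bond.

What does the chain bring? It runs N6, N8, C7. N6 bears a methyl group and a formal negative charge. N8 bears a formal positive charge and stands between the two ends. C7 bears the trifluoromethyl group and is drawn with a triple bond to N8.

What does the alkene partner bring? Its double bond runs from C4, a methylene end with two hydrogens, to C9. C9 bears a methyl group and an acetyl group, and neither of these takes part in the bond changes.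

Which ends meet? C7 meets C9, and N6 meets C4. C7-C9 forms and N6-C4 forms, so two bonds form, and both close the same ring. C9 then has four carbon neighbours: the acetyl carbon, the methyl carbon, C7 and C4.

What becomes of the bonds already there? C9-C4 drops to a single bond. C7-N8 is triple in the reactant as drawn and double in the product as drawn. N6-N8 is drawn single on both sides.

What does the product look like? Its ring holds five atoms, in the order C9, C7, N8, N6, C4. The trifluoromethyl group stays on C7, the methyl group on N6, the methyl and acetyl groups on C9. The drawn product bears no formal charge. No atom is lost and no hydrogen moves: every atom of the two partners stands in the product.

How high is this saddle point? Energies are electronic, at B3LYP-D3(BJ)/def2-SVP; the barrier is counted from the complex of the two partners; each number in a solvent rests on single points at the gas-phase geometries and is set against the gas phase; 0.5 kcal/mol or less counts as about the same. The calculation finds a barrier of 6.1 kcal/mol in the gas phase.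

With the conductor-like model, acetonitrile raises the barrier by 0.6 kcal/mol; toluene raises it by 0.4 kcal/mol: the second counts as about the same as in the gas phase. With SMD, acetonitrile raises the barrier by 0.6 kcal/mol; toluene raises it by 0.3 kcal/mol: the second counts as about the same as in the gas phase. Which of the two continuum models is used, the conductor-like one or SMD, moves the barrier by no more than 0.5 kcal/mol for either solvent.

Charges are IAO charges. The labelled atoms are N6, N8 and C7 of the chain and C9 and C4 of the alkene partner, and at them C7-C9 and N6-C4 form, C9-C4 drops to a single bond, and C7-N8 goes from triple as drawn to double as drawn. Signs aside, the labelled atoms bear 0.18 e less charge at the transition state than at the reactant end of the path. In every 100 steps computed alike whose labelled atoms bear over 0.10 e less charge, signs aside, at the transition state, acetonitrile in the conductor-like model lowers the barrier in 31, raises it in 33 and leaves it about the same in 36: this step belongs to the 33 with the higher barrier; in SMD acetonitrile raises this step's barrier.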